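`[CH:7]#[N+:1][S-:8].C[C:6](C)=[CH:3]C=O>>C[C:6]1(C)[CH:7]=[N:1][S:8][C@@H:3]1C=O`

`[CH:7]#[N+:1][S-:8].C[C:6](C)=[CH:3]c1cccc(Cl)c1>>C[C:6]1(C)[CH:7]=[N:1][S:8][C@H:3]1c1cccc(Cl)c1`

One class holds both reactions shown: taken from left to right as drawn, either one is a 1,3-dipolar cycloaddition of a nitrile sulfide to an alkene.

In the formyl member and the 3-chlorophenyl member alike, the left-hand side holds the same nitrile sulfide: a chain of C7, N1 and S8 with a hydrogen on C7, a positive formal charge on N1 and a negative one on S8. Its partner on that side is an alkene with the double bond C6-C3. C6 carries two methyl groups, and C3 carries one hydrogen and the group that differs. The right-hand side is a single molecule, a five-membered ring running C6, C7, N1, S8, C3 and back to C6, with both formal charges gone. That ring has two bonds the left-hand side lacks: C7-C6 and S8-C3. C6-C3 drops to a single bond, and C7-N1, triple on the left, is double on the right. The one changed group is the formyl group in the formyl member and the 3-chlorophenyl group in the 3-chlorophenyl member. On both sides it sits directly on C3, an atom whose bonds change. The chlorine stands further off, two ring bonds away from the benzene carbon joined to C3.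

Either member's reaction energy is a difference between the separate, relaxed molecules of the two sides: right-hand side less left-hand side; the four reaction energies are electronic energies, computed for the gas phase; structures are not part of the comparison: reactants and products are those optimised at B3LYP-D3(BJ)/def2-SVP for both levels; which member has the lower, that is the more negative, reaction energy is said only for differences above 1.0 kcal/mol.

At M06-2X/def2-TZVP the reaction energy of the formyl member is -44.1 kcal/mol and that of the 3-chlorophenyl member -45.2 kcal/mol; the 3-chlorophenyl member's reaction energy is the lower of the two, by 1.1 kcal/mol.

Taken at ωB97M-V/def2-TZVP, the reaction energy is -49.1 kcal/mol in the formyl member's case and -51.2 kcal/mol in the 3-chlorophenyl member's: a difference of 2.1 kcal/mol, and the 3-chlorophenyl member lies lower.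

Subtracting the formyl member's reaction energy from the 3-chlorophenyl member's gives the energy of a formal exchange: the 3-chlorophenyl member's reaction forwards, the formyl member's backwards.

On going from M06-2X/def2-TZVP to ωB97M-V/def2-TZVP the reaction energy of the formyl member shifts by -5.0 kcal/mol, the one of the 3-chlorophenyl member by -6.0 kcal/mol; the difference between the two changes by 1.0 kcal/mol, from -1.1 kcal/mol to -2.1 kcal/mol.

In this class, where 1,143 pairs of 638 reactions are counted, signs aside, the median is 6.0 kcal/mol for a reaction energy's shift and 0.4 kcal/mol for a difference's change, and 0.8 kcal/mol bounds the change in eight pairs out of ten; of 896 pairs with a lower member at M06-2X/def2-TZVP, that member is still the lower at ωB97M-V/def2-TZVP in 829, the other one in none, and the call is too close in 67; this pair is one of the pairs counted for the class.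

Looking ahead to the next pair of this class, estimate the difference at ωB97M-V/def2-TZVP by the one at M06-2X/def2-TZVP; eight times out of ten the two lie within 0.8 kcal/mol; in 829 of the 896 ranked pairs the lower member stays the same; single reaction energies are shifted at least twice as much, 6.0 kcal/mol against 0.4 kcal/mol in the median; what is measured is the change of level, not the error of either level.

Held against that rule, this pair's difference changes by 1.0 kcal/mol, outside the rule's 0.8 kcal/mol; the ranking is the same both times: the 3-chlorophenyl member lies lower at M06-2X/def2-TZVP and at ωB97M-V/def2-TZVP.

How often such an estimate holds was counted on some computed cases of the class; for further cases it may hold less often.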